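Which bonds have to be made, and which have to go, in `Brc1ccc([C:2](=[CH2:5])[N-:7][N+:3]#[C:1]c2ccccc2)cc1>>Brc1ccc([C:2]2=[N:7][N:3]=[C:1](c3ccccc3)[CH2:5]2)cc1`?

As drawn, from left to right, this step is a 1,5-electrocyclisation of an N-vinyl nitrile imine.

One bond has to be made: C1-C5, which closes the chain into a ring. Beside it, the drawing shows changes of bond order and no bond broken outright. C2-C5 drops to a single bond. N7-C2 rises to a double bond. C1-N3, drawn as a triple bond on the left, is drawn as a double bond on the right.

Now the two molecules. The reactant is an open chain of five heavy atoms, running C5, C2, N7, N3, C1, with a carbon at each end. It is neutral overall but carries two formal charges inside the chain: minus on N7 and plus on N3. C5 is a methylene end with two hydrogens, doubly bonded to C2. C2 carries a phenyl ring with bromine in the para position, and C1 carries a phenyl ring with no substituent.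

The product is a ring of five atoms, two of them adjacent nitrogens, and it has no formal charges. The ring holds two double bonds to nitrogen. Its one saturated atom is C5, a methylene flanked by the two carbons that carry the aryl rings. At the new bond, C1 has its phenyl ring and C5 its two hydrogens.

Reaction energies are differences between the reactant and the product, each at its lowest located minimum; the geometries come from B3LYP-D3(BJ)/def2-SVP and stay the same at both levels; the comparison is of electronic energies in the gas phase. From B3LYP/def2-SVP to B3LYP-D3(BJ)/def2-SVP this step's reaction energy goes from -40.1 kcal/mol to -42.1 kcal/mol, a shift of -2.0 kcal/mol. Among the 133 steps counted for this class, the median shift is -1.5 kcal/mol and eight of ten fall between -2.1 kcal/mol and -0.7 kcal/mol; among those counted, this step lies inside that span. For a further step of this class, take 1.5 kcal/mol off the value at B3LYP/def2-SVP, and the result estimates its reaction energy at B3LYP-D3(BJ)/def2-SVP, give or take 0.8 kcal/mol (how far the span above reaches from its median); what the margin covers is the shift's spread among the counted steps, not the error of either level. This step by the rule: -40.1 kcal/mol less 1.5 kcal/mol comes to -41.6 kcal/mol, where B3LYP-D3(BJ)/def2-SVP gives -42.1 kcal/mol, 0.5 kcal/mol away, inside the margin. With the geometries unchanged, a better level, ωB97M-V/def2-TZVP, gives this step a reaction energy of -52.3 kcal/mol.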